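Let us put the step on the board: `CCOC(=O)[C:5]1([C:7](=[O:1])[N-:9][O:2][C:4](C)=O)CCC1>>CCOC(=O)[C:5]1([N:9]=[C:7]=[O:1])CCC1.C[C:4](=O)[O-:2]`. The ring in this drawing has four carbons. C5 belongs to that ring, and it carries the ester group and the carbonyl carbon C7. C7 holds O1 and N9. N9 has the formal negative charge and is bonded to O2, and O2 is bonded to C4, the carbon of an acetyl group. On the right-hand side, N9 is bonded to C5, and C7 stands between N9 and O1. O2 has departed with C4.

So C5-N9 forms, while C5-C7 and N9-O2 break, and C7-N9 rises to a double bond. The step drawn here, read from left to right, is a Lossen rearrangement of an O-acyl hydroxamate anion to an isocyanate and a carboxylate ion.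

How high is the saddle point on this path? Is that height one number or several, and what does each one count?

We fix our convention now: the setting, unless another is named: electronic energy, ωB97M-V/def2-TZVP//B3LYP-D3(BJ)/ma-def2-SVP (with p functions on hydrogen), a conductor-like polarizable continuum model of water, with a barrier measured from the reactant at its lowest located minimum; the geometries were optimised in that medium too. For this saddle point, the calculation finds a 32.6 kcal/mol barrier in electronic energy above the reactant at its lowest located minimum at ωB97M-V/def2-TZVP//B3LYP-D3(BJ)/ma-def2-SVP (with p functions on hydrogen) in a conductor-like polarizable continuum model of water.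

Now we go through the kinds of energy one at a time. Take zero-point energy next, and the step stands at a 29.8 kcal/mol barrier in electronic energy with zero-point energy above the reactant at its lowest located minimum at ωB97M-V/def2-TZVP//B3LYP-D3(BJ)/ma-def2-SVP (with p functions on hydrogen) in a conductor-like polarizable continuum model of water.

The enthalpy of activation is the enthalpy of the saddle point minus that of the starting minimum, with zero-point and thermal energy and the pressure-volume term included at both points. Here we write down a 30.4 kcal/mol barrier in enthalpy above the reactant at its lowest located minimum at ωB97M-V/def2-TZVP//B3LYP-D3(BJ)/ma-def2-SVP (with p functions on hydrogen) in a conductor-like polarizable continuum model of water.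

Free energy comes next, and we read a 28.2 kcal/mol barrier in free energy (harmonic, 1 atm) above the reactant at its lowest located minimum at ωB97M-V/def2-TZVP//B3LYP-D3(BJ)/ma-def2-SVP (with p functions on hydrogen) in a conductor-like polarizable continuum model of water. The low modes get their own treatment in the following entry on the board, a 28.8 kcal/mol barrier in free energy (low modes after Grimme, 1 atm) above the reactant at its lowest located minimum at ωB97M-V/def2-TZVP//B3LYP-D3(BJ)/ma-def2-SVP (with p functions on hydrogen) in a conductor-like polarizable continuum model of water. Changing the standard state, we have a 28.2 kcal/mol barrier in free energy (harmonic, 1 M) above the reactant at its lowest located minimum at ωB97M-V/def2-TZVP//B3LYP-D3(BJ)/ma-def2-SVP (with p functions on hydrogen) in a conductor-like polarizable continuum model of water and a 28.8 kcal/mol barrier in free energy (low modes after Grimme, 1 M) above the reactant at its lowest located minimum at ωB97M-V/def2-TZVP//B3LYP-D3(BJ)/ma-def2-SVP (with p functions on hydrogen) in a conductor-like polarizable continuum model of water.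

Now the functional and the basis set come up for questioning, and level after level on the same structures (the saddle point and the minima on both sides, from B3LYP-D3(BJ)/ma-def2-SVP (with p functions on hydrogen)), the barrier in electronic energy above the reactant at its lowest located minimum in a conductor-like polarizable continuum model of water reads 28.0 kcal/mol at B3LYP-D3(BJ)/ma-def2-SVP (with p functions on hydrogen), 24.7 kcal/mol at B3LYP-D3(BJ)/def2-TZVP, 33.3 kcal/mol at M06-2X/def2-TZVP, 31.7 kcal/mol at ωB97X-D/def2-TZVP and 32.6 kcal/mol at ωB97M-V/def2-TZVP.

Where does the step lead? The path ends with a -33.6 kcal/mol reaction energy in electronic energy between the minima at the two ends of the path at B3LYP-D3(BJ)/ma-def2-SVP (with p functions on hydrogen) in a conductor-like polarizable continuum model of water. The step closes with a -28.2 kcal/mol reaction energy in electronic energy between the minima at the two ends of the path at ωB97M-V/def2-TZVP//B3LYP-D3(BJ)/ma-def2-SVP (with p functions on hydrogen) in a conductor-like polarizable continuum model of water.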